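Bonds to account for in `N#C[C:1]#[C:9][CH2:3][B:6]1OCCO1.FC[CH:7]=[O:5]>>N#C[C:1](=[C:9]=[CH2:3])[C@H:7](CF)[O:5][B:6]1OCCO1`: C1-C7 forms, B6-O5 forms, C3-B6 breaks. Reading the left side: C1 carries the cyano group and is triple-bonded to C9, C9 is joined to the methylene carbon C3, and C3 holds B6, which belongs to a five-membered ring with two oxygens and two carbons. The other molecule is an aldehyde, with C7 double-bonded to O5 and bearing a fluoromethyl group. On the right, O5 holds B6, C7 is bonded to C1, and C9 has double bonds to both C1 and C3. So C9-C3 rises to a double bond and O5-C7 drops to a single bond, while C1-C9 goes from triple to double as drawn.

The step drawn here, read from left to right, is a propargylboration of an aldehyde, in which the far end of the triple bond takes the carbonyl carbon over a ring of six.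

Note to self on the setup: the saddle point and the minima on both sides were optimised at B3LYP-D3(BJ)/def2-SVP, and every other level here is a single point on those geometries. At the saddle point the reacting atoms form a ring of six atoms: C1, C7, O5, B6, C3 and C9.

Open questions for later: how high is this saddle point above the two separated molecules? How far apart do the levels put it? What reaction energy does each level give?

Convention for these notes: what follows is electronic energy at B3LYP-D3(BJ)/def2-SVP in the gas phase, with each barrier counted from the separated molecules, wherever nothing else is named. The starting number is a barrier that comes to 3.2 kcal/mol above the separated molecules, in electronic energy at B3LYP-D3(BJ)/def2-SVP in the gas phase. The first single point changes only the basis set and comes out with a barrier that comes to 3.2 kcal/mol above the separated molecules, in electronic energy at B3LYP-D3(BJ)/6-31G(d)//B3LYP-D3(BJ)/def2-SVP in the gas phase. The second, where functional and basis set both change, brings a barrier that comes to 5.1 kcal/mol above the separated molecules, in electronic energy at PBE0-D3(BJ)/def2-TZVP//B3LYP-D3(BJ)/def2-SVP in the gas phase. The third keeps the basis set of the geometry, changes the functional and brings a barrier that comes to 7.4 kcal/mol above the separated molecules, in electronic energy at ωB97X-D/def2-SVP//B3LYP-D3(BJ)/def2-SVP in the gas phase.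

Now the reaction energies, in the same order of levels. The starting number here is a reaction energy of -42.9 kcal/mol between the separate, relaxed molecules of the two sides, in electronic energy at B3LYP-D3(BJ)/def2-SVP in the gas phase. The first single point comes out with a reaction energy of -42.5 kcal/mol between the separate, relaxed molecules of the two sides, in electronic energy at B3LYP-D3(BJ)/6-31G(d)//B3LYP-D3(BJ)/def2-SVP in the gas phase. The second brings a reaction energy of -40.3 kcal/mol between the separate, relaxed molecules of the two sides, in electronic energy at PBE0-D3(BJ)/def2-TZVP//B3LYP-D3(BJ)/def2-SVP in the gas phase. The third brings a reaction energy of -43.1 kcal/mol between the separate, relaxed molecules of the two sides, in electronic energy at ωB97X-D/def2-SVP//B3LYP-D3(BJ)/def2-SVP in the gas phase.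

Back to the barrier: how far does each single point stand from the starting number? For the basis-set swap, set against B3LYP-D3(BJ)/def2-SVP, B3LYP-D3(BJ)/6-31G(d)//B3LYP-D3(BJ)/def2-SVP moves the barrier, counted from the separated molecules, by 0.0 kcal/mol: the two values count as about the same; both barriers are in electronic energy in the gas phase. For the second single point, set against B3LYP-D3(BJ)/def2-SVP, PBE0-D3(BJ)/def2-TZVP//B3LYP-D3(BJ)/def2-SVP raises the barrier, counted from the separated molecules, by 1.9 kcal/mol; both barriers are in electronic energy in the gas phase. And for the third, set against B3LYP-D3(BJ)/def2-SVP, ωB97X-D/def2-SVP//B3LYP-D3(BJ)/def2-SVP raises the barrier, counted from the separated molecules, by 4.2 kcal/mol; both barriers are in electronic energy in the gas phase.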